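Which bonds change in the step `CC/[N:6]=[N+:2](\C)[N-:3]C(C)=O.C[CH:9]=[CH2:5]>>CC[N:6]1[N:2](C)[N:3](C(C)=O)[CH2:5][C@H:9]1C`, how high is its barrier, and what margin belongs on a further step of the same class?

N6-C9 and N3-C5 have to be made, and no bond drawn in the reactants has to be broken, while N6-N2 and C9-C5 each drops to a single bond. The step drawn here, read from left to right, is a 1,3-dipolar cycloaddition of an azimine to an alkene. The azimine `CC/[N:6]=[N+:2](\C)[N-:3]C(C)=O` is an open chain of three nitrogen atoms. N6 carries an ethyl group and is double-bonded to N2; N2 carries a methyl group and the formal positive charge; N3 carries an acetyl group through its carbonyl carbon and the formal negative charge. The alkene `[CH2:5]=[CH:9]C` is propene: C9 carries a methyl group and one hydrogen, and C5 is its methylene end. The product `CC[N:6]1[C@H:9](C)[CH2:5][N:3](C(C)=O)[N:2]1C` is a neutral saturated ring of five atoms, in which N6 is bonded to C9 and N3 to C5. C9, now a stereocentre with the configuration as drawn, keeps its methyl group, and C5 carries two hydrogens.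

The two barriers are taken from the separated molecules; one level serves throughout, B3LYP-D3(BJ)/def2-SVP in the gas phase, for geometries and harmonic frequencies too; in this class two molecules meet at the saddle point. Vibrations keep half a quantum each even at absolute zero: the zero-point energy; its change on the way to the saddle point goes into the barrier. This step has an electronic barrier of 3.4 kcal/mol; with zero-point energy it stands at 5.4 kcal/mol: a correction of +2.0 kcal/mol. Four in five of 198 counted steps of the class show a correction from +1.2 kcal/mol to +2.0 kcal/mol, median +1.6 kcal/mol; this step's correction lies at the upper end of that range. On a further step of the class add 1.6 kcal/mol to the electronic barrier and keep a margin of 0.4 kcal/mol: that held in at least four of five counted steps. Here: 3.4 kcal/mol plus 1.6 kcal/mol makes 5.0 kcal/mol, against 5.4 kcal/mol computed: 0.4 kcal/mol apart, inside the margin.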